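I begin with the ring as drawn: `CC[C:8]1=[CH:2][CH2:4][C:9](=O)[O:5][C@@H:3]1c1ccccc1`. The ring has six atoms. C3 carries a phenyl group and is bonded to O5. C8 carries an ethyl group and is double-bonded to C2. C3 and C8 are neighbours in the ring. C9 is a carbonyl carbon, set between O5 and the methylene C4. C2 sits next to that methylene.

The whole step as drawn is `CC[C:8]1=[CH:2][CH2:4][C:9](=O)[O:5][C@@H:3]1c1ccccc1>>CC/[C:8]([CH:2]=[CH2:4])=[CH:3]\c1ccccc1.O=[C:9]=[O:5]`. As drawn, from left to right, this step is a retro-hetero-Diels-Alder loss of carbon dioxide from a 3,6-dihydro-2-pyranone to a diene.

I commit to what the drawing demands. C3-O5 breaks. C4-C9 breaks. C2-C8 drops to a single bond. C4-C2 and C8-C3 rise to double bonds. O5-C9 rises to a double bond, and C9 leaves as the centre of carbon dioxide.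

Now the reasoning from the structures alone. The forecaster expected a single stage, through one transition state with no intermediate. The forecaster reasoned that a stretching C3-O5 would leave positive and radical character on C3. It thought the phenyl group would spread that character. C4-C9 should get little help from its neighbours. The forecaster concluded that C3-O5 would lengthen sooner and C4-C9 would lag. The forecaster reasoned that two sigma bonds would have to loosen at once. It thought the phenyl and ethyl groups would lower the cost somewhat. The forecaster assumed a roughly thermoneutral step. That should place the transition state midway.

Now I walk the path. Unless something else is named, an energy here is an electronic energy at B3LYP-D3(BJ)/def2-SVP in the gas phase, and a barrier is counted from the minimum at the reactant end of the path. By bond order is meant the Wiberg bond order in the IAO basis.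

The two bonds to watch are C3-O5 and C4-C9. 25% into the stretch of the path in which the bonds change, the electronic energy at B3LYP-D3(BJ)/def2-SVP in the gas phase stands at 25.9 kcal/mol above the minimum at the reactant end of the path; C4-C9 is 1.55 Å long (bond order 0.90), C3-O5 is 1.89 Å long (0.62).

Where does the transition state lie? The transition state lies at 55% of the stretch of the path in which the bonds change. The blind forecast that the transition state would be central holds: judged by how far the bond changes have come, the transition state is central.

Next, the height of that saddle point. The calculation gives a barrier in electronic energy above the minimum at the reactant end of the path at B3LYP-D3(BJ)/def2-SVP in the gas phase that comes to 34.5 kcal/mol. Beside it stands a barrier in electronic energy above the minimum at the reactant end of the path at ωB97M-V/def2-TZVP//B3LYP-D3(BJ)/def2-SVP in the gas phase that comes to 41.6 kcal/mol. The blind forecast of 35.0 kcal/mol for the barrier in electronic energy above the minimum at the reactant end of the path at B3LYP-D3(BJ)/def2-SVP in the gas phase lies 0.5 kcal/mol over the calculated value and counts as a hit.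

Do C3-O5 and C4-C9 change together or one after the other? The blind forecast that C3-O5 would change before C4-C9 along the path holds: along the path C4-C9 lags behind C3-O5. C3-O5 is half changed at 39% of the stretch of the path in which the bonds change, and C4-C9 is half changed at 65% of that stretch.

And the shape of the whole path? The blind forecast that the path would run in one stage holds: along the path the bonds change in one stage.

I return to C3-O5 and C4-C9 once more. 96% into the stretch of the path in which the bonds change, the electronic energy at B3LYP-D3(BJ)/def2-SVP in the gas phase stands at 17.6 kcal/mol above the minimum at the reactant end of the path; C4-C9 is 2.34 Å long (bond order 0.10), C3-O5 is 2.48 Å long (0.02). At 96% of that stretch the path is not yet at its end: the energy there lies 18.6 kcal/mol above the minimum at the product end of the path. The full step has a reaction energy in electronic energy between the minima at the two ends of the path at B3LYP-D3(BJ)/def2-SVP in the gas phase that comes to -1.0 kcal/mol.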